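`N[c:1]1[nH][c:4](N)[c:2](O)[cH:6]1`

The bonds to watch are C4-C1, C4-C2, C2-C6 and C1-C6; read them off the step as drawn, `N[c:1]1[nH][c:4](N)[c:2](O)[cH:6]1>>N[C@@:1]12N[C@:4]1(N)[C:2](O)=[CH:6]2`. A carbon-carbon bond forms, an aromatic carbon-carbon bond becomes a double bond, two aromatic carbon-carbon bonds become single bonds and two aromatic carbon-nitrogen bonds become single bonds: this step and the other members of its class, steps that start from one molecule, taken from two public data sets and computed anew, share this pattern of bonds. The class takes in which changing bonds share an atom and leaves out all else in a structure; in size the members go up to 9 non-hydrogen atoms. What are you looking at on the left? A pyrrole: a five-membered ring of four carbons and one nitrogen, and that nitrogen carries a hydrogen. Walk round it with me. C1 bears an amino group, then comes the ring nitrogen, then C4 with a second amino group, then C2 with a hydroxyl group, then C6 with a hydrogen, which closes the ring back onto C1. Where are the two ends of the new bond? They are C1 and C4, the two carbons with amino groups, each bonded to the ring nitrogen. What has to change? C4-C1 forms between these two atoms. Drawn with alternating bonds, the ring has C4-C2 and C1-C6 as its double bonds: each drops to a single bond, and C2-C6 rises to a double bond. What do you get on the right? A bicycle with the new C4-C1 bond as its shared edge: a three-membered ring of C1, C4 and the nitrogen, and a four-membered ring of C1, C4, C2 and C6. C1 and C4 now have four single bonds each and are stereocentres as drawn, while C2 with its hydroxyl group and C6 with its hydrogen are the ends of the new double bond. Electronic energies in the gas phase, barriers from the minimum at the reactant end of the path; both levels on geometries from B3LYP-D3(BJ)/def2-SVP. -2.5 kcal/mol: by so much this step's barrier moves from B3LYP-D3(BJ)/def2-SVP, 81.5 kcal/mol, to ωB97M-V/def2-TZVP, 79.0 kcal/mol. In its class, 60 steps computed alike, the same change comes to -2.7 kcal/mol in the median and to between -3.5 kcal/mol and -1.8 kcal/mol in eight of ten: this step lies inside that span. The barrier at ωB97M-V/def2-TZVP of a next step computed alike is estimated by its barrier at B3LYP-D3(BJ)/def2-SVP with the class's median added, give or take 0.9 kcal/mol: of the steps counted, eight of ten or more bear that out. Taken as it is, this step's barrier at B3LYP-D3(BJ)/def2-SVP misses the one at ωB97M-V/def2-TZVP by 2.5 kcal/mol; the class's median added gives a sum of 78.8 kcal/mol, 0.2 kcal/mol away: within the allowance. This step is itself among the 60 steps counted.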